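Look at `O=[CH:8][C@H:7](O)[C:5](=[O:1])[NH2:9]` with me, and start from what sits around the reacting atoms. C7 is the central carbon: it bears a hydroxyl group, the aldehyde carbon C8 on one side and the amide carbon C5 on the other. C5 carries the carbonyl oxygen O1 and the amino nitrogen N9. C8 carries its own oxygen and one hydrogen.

Now look at the products, `O[CH:7]=[C:5]=[O:1]` and `O=[CH:8][NH2:9]`. What has to happen? The amino group leaves C5 and ends up on C8, while C8 leaves C7. In labels: C5-N9 breaks, C7-C8 breaks, and N9-C8 forms. What is left of the amide end keeps C7, C5 and O1 in a row, and C7-C5 rises to a double bond. The formyl carbon goes off with the nitrogen as the second product.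

Which atoms take part at the saddle point? C7, C5, N9 and C8, and there the reacting atoms form a ring of four atoms. You can read that count straight from the three bonds just named plus C7-C5, which links the two carbons that stay in one fragment.

That leaves the questions the drawing cannot settle. How high is the barrier for such an exchange? How does the energy of the two fragments compare with that of the starting molecule? And how far does the number differ when the same structures are evaluated at another level?

Before any energy, the convention: the level is B3LYP-D3(BJ)/def2-SVP in the gas phase and the energies are given in electronic energy, unless something else is named; a barrier is counted from the minimum at the reactant end of the path. The saddle point and the minima on both sides of it were optimised at that level, and every other level is a single point on those structures.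

For the climb itself, the calculation finds a 59.9 kcal/mol barrier in electronic energy above the minimum at the reactant end of the path at B3LYP-D3(BJ)/def2-SVP in the gas phase. For the products, the same level yields a reaction energy of 28.8 kcal/mol in electronic energy between the minima at the two ends of the path at B3LYP-D3(BJ)/def2-SVP in the gas phase.

What do you get when the dispersion term is left off? You get a 61.0 kcal/mol barrier in electronic energy above the minimum at the reactant end of the path at B3LYP/def2-SVP//B3LYP-D3(BJ)/def2-SVP in the gas phase, along with a reaction energy of 27.4 kcal/mol in electronic energy between the minima at the two ends of the path at B3LYP/def2-SVP//B3LYP-D3(BJ)/def2-SVP in the gas phase. As for the shift, in electronic energy in the gas phase, the change from B3LYP-D3(BJ)/def2-SVP to B3LYP/def2-SVP//B3LYP-D3(BJ)/def2-SVP raises the barrier, counted from the minimum at the reactant end of the path, by 1.1 kcal/mol.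

Next level in the list, please. Here the step has a 61.9 kcal/mol barrier in electronic energy above the minimum at the reactant end of the path at M06-2X/def2-TZVP//B3LYP-D3(BJ)/def2-SVP in the gas phase, and the fragments come with a reaction energy of 32.0 kcal/mol in electronic energy between the minima at the two ends of the path at M06-2X/def2-TZVP//B3LYP-D3(BJ)/def2-SVP in the gas phase. Set against the starting level, in electronic energy in the gas phase, the change from B3LYP-D3(BJ)/def2-SVP to M06-2X/def2-TZVP//B3LYP-D3(BJ)/def2-SVP raises the barrier, counted from the minimum at the reactant end of the path, by 2.0 kcal/mol.

One level remains. It assigns the step a 63.1 kcal/mol barrier in electronic energy above the minimum at the reactant end of the path at ωB97M-V/def2-TZVP//B3LYP-D3(BJ)/def2-SVP in the gas phase, and for the two ends of the path a reaction energy of 32.2 kcal/mol in electronic energy between the minima at the two ends of the path at ωB97M-V/def2-TZVP//B3LYP-D3(BJ)/def2-SVP in the gas phase. And the shift this time? In electronic energy in the gas phase, the change from B3LYP-D3(BJ)/def2-SVP to ωB97M-V/def2-TZVP//B3LYP-D3(BJ)/def2-SVP raises the barrier, counted from the minimum at the reactant end of the path, by 3.2 kcal/mol.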